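A: The forecaster saw the structures, the bonds that change, the level and the medium, and it saw no number from the calculation.

B: Which structures?

A: The step as drawn is `C[C:3]1(C)[C:7](=O)[O:6][C@H:9]1C(=O)C(F)(F)F>>C[C:3](C)=[C:7]=O.O=C(C(F)(F)F)[CH:9]=[O:6]`. As drawn, from left to right, this step is a [2+2] cycloreversion of a beta-lactone to a ketene and a carbonyl compound.

B: What sits on the ring?

A: The reactant is a lactone with a four-membered ring. C3 carries two methyl groups, C7 is the carbonyl carbon, and O6 links C7 to C9. C9 carries a hydrogen and the trifluoroacetyl group.

B: And what has to change?

A: C3-C9 breaks and O6-C7 breaks. C3-C7 rises to a double bond, and C9-O6 rises to a double bond.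

B: How did the forecaster get to a barrier from that?

A: The forecaster reasoned that the trifluoroacetyl group on C9 would withdraw electron density and disfavor positive charge there. The forecaster thought the gem-dimethyl pair on C3 would help somewhat. It reasoned that the cost of cleaving a strong ring carbon-oxygen bond and of a destabilized cationic centre would outweigh that help. The forecaster concluded that the barrier should sit above that of a simple alkyl-substituted lactone.

B: And the two breaking bonds?

A: The forecaster reasoned that C3-C9 would stretch first because its cleavage should be stabilized on both sides. It expected enolate-like character at C3 and oxocarbenium character at C9 with O6. The forecaster thought O6-C7 would lag and be only moderately extended at the crest.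

B: What overall look did that give?

A: The forecaster judged the transition state to be central because bond breaking would be advanced in one coordinate and partial in the other.

B: Then to the calculation. On what footing do its energies stand?

A: The level is ωB97M-V/def2-TZVP//B3LYP-D3(BJ)/def2-SVP in the gas phase and the energies are given in electronic energy, unless something else is named; a barrier is counted from the reactant at its lowest located minimum.

B: How high is the climb?

A: The calculation gives a 62.1 kcal/mol barrier in electronic energy above the reactant at its lowest located minimum at ωB97M-V/def2-TZVP//B3LYP-D3(BJ)/def2-SVP in the gas phase. The blind forecast of 40.0 kcal/mol for the barrier in electronic energy above the reactant at its lowest located minimum at ωB97M-V/def2-TZVP//B3LYP-D3(BJ)/def2-SVP in the gas phase was 22.1 kcal/mol too low.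

B: And the energy of the whole step?

A: For that the computed value is a reaction energy of 41.5 kcal/mol in electronic energy between the separate, relaxed molecules of the two sides at ωB97M-V/def2-TZVP//B3LYP-D3(BJ)/def2-SVP in the gas phase.

B: Now C3-C9.

A: The optimised structures take it from a C3-C9 distance of 1.57 Å at the reactant end of the path to a C3-C9 distance of 2.18 Å at the transition state. The forecast of 2.25 Å for C3-C9 was 0.07 Å too long, which counts as a hit.

B: And O6-C7?

A: Here the path runs from an O6-C7 distance of 1.37 Å at the reactant end of the path to an O6-C7 distance of 2.02 Å at the transition state. The forecast of 1.82 Å for O6-C7 was 0.20 Å too short.

B: That leaves the look of the whole saddle point.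

A: The bond orders are of Wiberg's kind, in the IAO basis and the charges are IAO charges, at B3LYP-D3(BJ)/def2-SVP. In these terms the breaking pair shows a bond order of 0.33 for C3-C9 at the transition state and a bond order of 0.28 for O6-C7.

B: And the pair on its way to double bonds?

A: Those two show a bond order of 1.26 for C3-C7 and a bond order of 1.41 for C9-O6.

B: How far is that along the way for the breaking pair?

A: C3-C9 has made 66% of its change in bond order, and O6-C7 has made 74% of its change in bond order. By this measure, the forecast that C3-C9 would lead and O6-C7 would lag does not hold. The two breaking bonds have made 70% of their change in bond order on average.

B: And how well do the changes keep pace?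

A: The calculation has a synchronicity of 0.94 at the transition state. Along the path the bonds change in one stage. The blind forecast that the transition state would be central does not hold: the saddle point is late.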